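`O=c1o[cH:1][cH:7][cH:4][c:5]1C(F)(F)F.FC(F)(F)[C:6]#[CH:3]>>O=C1O[C@H:1]2[CH:7]=[CH:4][C@:5]1(C(F)(F)F)[CH:3]=[C:6]2C(F)(F)F`

`O=c1o[cH:1][cH:7][cH:4][c:5]1C(F)(F)F.c1ccc([C:6]#[CH:3])nc1>>O=C1O[C@H:1]2[CH:7]=[CH:4][C@:5]1(C(F)(F)F)[CH:3]=[C:6]2c1ccccn1`

The two reactions drawn here belong to one class: read from left to right, each is a Diels-Alder reaction of a 2-pyrone with an alkyne.

The pyrone is the same in both reactions, and it changes in the same way in each. It is a six-membered ring holding one oxygen, with a carbonyl carbon next to that oxygen. Going round from the ring oxygen, you pass C1, C7, C4 and C5, then return to the carbonyl carbon. C1, C7 and C4 each carry one hydrogen, and C5 carries a trifluoromethyl group. The partner is a terminal alkyne in both cases: C3 is the end carbon with its hydrogen, and C6 is the inner carbon. Two bonds form, C5-C3 and C1-C6, and no bond is drawn as breaking. C3-C6 drops from a triple to a double bond, C7-C1 and C5-C4 each drop to a single bond, and C4-C7 rises to a double bond.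

The one change is the group on C6. In the trifluoromethyl member it is a second trifluoromethyl group. In the 2-pyridyl member it is a pyridine ring, joined through the carbon next to its nitrogen. In both members the group sits directly on C6, an atom that gains a bond. The products are bridged bicyclic lactones with C1 and C5 as bridgeheads, linked by three bridges: the ring oxygen with the carbonyl carbon, C4-C7, and C3-C6.

The energies in both media rest on the geometries optimised in the gas phase; the barriers are given in electronic energy, all of them at B3LYP-D3(BJ)/def2-SVP; both members' barriers are counted from the separated molecules; gaps of 1.0 kcal/mol or less are left uncalled. In the gas phase, the trifluoromethyl member has a barrier of 14.3 kcal/mol and the 2-pyridyl member one of 13.9 kcal/mol: 0.4 kcal/mol apart, and so too close to call. The trifluoromethyl member's barrier stands at 16.4 kcal/mol and the 2-pyridyl member's at 18.0 kcal/mol in a conductor-like polarizable continuum model of acetonitrile; between the two lies a gap of 1.6 kcal/mol, the trifluoromethyl member being the lower. Going from the gas phase to the conductor-like model of acetonitrile, the barrier of the trifluoromethyl member moves by +2.1 kcal/mol, that of the 2-pyridyl member by +4.1 kcal/mol; the gap, the 2-pyridyl member's barrier less the trifluoromethyl member's, goes from -0.4 kcal/mol to +1.6 kcal/mol: a move of 2.0 kcal/mol. Over 533 counted pairs, made of 315 reactions of this class, a barrier's move has a median size of 1.2 kcal/mol, a gap's move one of 0.5 kcal/mol, and eight of ten gaps move by no more than 0.9 kcal/mol; among the 344 pairs with a called gap in the gas phase the order is the same in the conductor-like model of acetonitrile for 308, the other way round for none and too close to call for 36; the count takes in this pair too. Turning to a further pair of the class, the gap in the gas phase carries over to the conductor-like model of acetonitrile as it is, within 0.9 kcal/mol in eight cases of ten; the barriers themselves move at least twice as far: 1.2 kcal/mol in the median against 0.5 kcal/mol; the 0.9 kcal/mol comes from the spread of the gaps' moves and says nothing of the error of the continuum model. The gap of this pair moves by 2.0 kcal/mol, which lies beyond the 0.9 kcal/mol that covers eight cases of ten; the order of the two is too close to call in the gas phase and called in the conductor-like model of acetonitrile, with the trifluoromethyl member the lower.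

How often such an estimate holds was counted on some computed cases of the class; for further cases it may hold less often.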